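What the forecaster could see: the structures, the bonds that change, the level, the medium and the question asked. What it could not see: any number from the calculation.

The step as drawn: `CC(=O)[CH:8]=[N+:1]=[N-:9].C[C:5]#[C:6]c1ccccn1>>CC(=O)[C@H:8]1[N:1]=[N:9][C:6](c2ccccn2)=[C:5]1C`

The step drawn here, read from left to right, is a 1,3-dipolar cycloaddition of a diazo compound to an alkyne.

Partner A is `CC(=O)[CH:8]=[N+:1]=[N-:9]`, which bears N1, C8 and N9, and partner B is `C[C:5]#[C:6]c1ccccn1`, which bears C5 and C6.

Reading the drawing atom by atom, C8 carries the acetyl group and one hydrogen and is joined to N1, and N1 is joined to the end nitrogen N9. In partner B, C5 carries the methyl group, C6 carries the pyridine ring, and C5-C6 is drawn as a triple bond. Two bonds form, C8-C5 and N9-C6, and these close a five-membered ring of C8, N1, N9, C6 and C5. On the right-hand side C5-C6 is drawn as a double bond, and C8-N1 drops to a single bond. C8 stays bonded to the acetyl group and to its hydrogen.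

The forecaster reasoned that the acetyl group on C8 made the dipole electron-poor and that the pyridine ring on C6 was a mild acceptor. The forecaster concluded that neither partner was strongly donating, so the orbital match should be mediocre and the electronic barrier relatively high. It reasoned that bringing two molecules together should add an entropic cost to the free energy. The forecaster thought that the s-trans shape should be slightly less comfortable than the alternative. It reasoned that this shape should lose a small internal stabilization between the carbonyl and the terminal nitrogen. It expected a barrier a little above the one for the other shape.

The forecaster pictured C8 as the atom of the dipole with the largest nucleophilic coefficient. C5 should be the most electrophilic alkyne carbon, through conjugation with the pyridine ring. The forecaster concluded that C8-C5 should be the more advanced bond at the transition state. N9-C6 should trail, since the nitrogen end should be less nucleophilic and the carbon bearing the pyridine ring harder to reach. The forecaster argued that a strongly exergonic reaction should have a transition state that is not late. With one bond along and the other beginning, the transition state should sit in the central region overall.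

Now the calculation. The path has a single stage, and the saddle point on it has a single imaginary frequency of 463i cm-1.

Energy convention, for my own later reference: unless something else is named, an energy here is a free energy (harmonic, 1 atm) at ωB97M-V/def2-TZVP on geometries from B3LYP-D3(BJ)/def2-SVP in the gas phase and a barrier is counted from the separated molecules.

On the frontier orbitals, the gap from the HOMO of partner A to the LUMO of partner B at B3LYP-D3(BJ)/def2-SVP, 5.7 eV, is larger than the gap from the HOMO of partner B to the LUMO of partner A at B3LYP-D3(BJ)/def2-SVP, 4.3 eV.

Next, what the partners pay and what they get back at the saddle point. The 22.2 kcal/mol of electronic energy to distort partner A, the 12.7 kcal/mol of electronic energy to distort partner B and the electronic interaction energy of -20.2 kcal/mol between them add up to the barrier of 14.7 kcal/mol in electronic energy above the separated molecules at B3LYP-D3(BJ)/def2-SVP in the gas phase.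

Now the climb in free energy. The calculation arrives at a barrier of 33.3 kcal/mol in free energy (harmonic, 1 atm) above the separated molecules at ωB97M-V/def2-TZVP//B3LYP-D3(BJ)/def2-SVP in the gas phase. The blind forecast of 31.0 kcal/mol for the barrier in free energy (harmonic, 1 atm) above the separated molecules at ωB97M-V/def2-TZVP//B3LYP-D3(BJ)/def2-SVP in the gas phase lies 2.3 kcal/mol under the calculated value.

Across the whole step, the computed result is a -33.3 kcal/mol reaction energy in free energy (harmonic, 1 atm) between the separate, relaxed molecules of the two sides at ωB97M-V/def2-TZVP//B3LYP-D3(BJ)/def2-SVP in the gas phase.

Then the geometry, taking the new ring bonds one at a time. For scale, the calculation places C8-C5 at 1.50 Å at the product end of the path. The optimised structure has C8-C5 at 2.17 Å at the transition state. The forecast of 2.20 Å for C8-C5 is 0.03 Å longer than the calculated value and counts as a hit.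

The same two points for the other new bond: the calculation places N9-C6 at 1.43 Å at the product end of the path, and the optimised structure has N9-C6 at 2.28 Å at the transition state. The forecast of 2.55 Å for N9-C6 is 0.27 Å longer than the calculated value.

In the motion across the saddle point, of the stretching of the two forming bonds in the imaginary mode, C8-C5 makes up 64%, and of the stretching of the two forming bonds in the imaginary mode, N9-C6 makes up 36%.

How far have the bonds come? One definition to fix here: by bond order is meant the Wiberg bond order in the IAO basis, by charge the IAO charge, at B3LYP-D3(BJ)/def2-SVP. The two new bonds stand at a C8-C5 bond order of 0.34 at the transition state and an N9-C6 bond order of 0.27. The bonds present from the start show a C8-N1 bond order of 1.24, a C5-C6 bond order of 2.39 and an N1-N9 bond order of 2.29. C8-C5 stands at 34% of its change in bond order, and N9-C6 stands at 25% of its change in bond order. On average the two forming bonds stand at 30% of their change in bond order, with a synchronicity of 0.84 at the transition state. The blind forecast that the transition state would be central does not hold: this is an early transition state.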